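Let us put on the board what the forecaster saw: `CO[C:9](=[CH2:3])/[CH:8]=[CH:6]/c1ccccc1.N#C[C:2]#[CH:4]>>CO[C:9]1=[CH:8][C@H:6](c2ccccc2)[C:2](C#N)=[CH:4][CH2:3]1`. On seeing these two structures the forecaster reasoned that the methoxy group on C9 would feed electrons into the conjugated chain. It reasoned that the cyano group would draw electrons out of the alkyne.

As drawn, from left to right, this step is a Diels-Alder reaction with an alkyne as the dienophile. Partner A is `[CH2:3]=[C:9](/[CH:8]=[CH:6]/c1ccccc1)OC`, which bears C3, C6, C8 and C9, and partner B is `[CH:4]#[C:2]C#N`, which bears C2 and C4. Let us read the drawing slowly. C9 bears the methoxy group and is joined to the methylene end C3 and to C8. C8 is joined to C6, which carries the phenyl ring. On partner B, C2 carries the cyano group and C4 carries the terminal hydrogen. Two bonds form, C3-C4 and C6-C2, and a six-membered ring closes. In that ring C9-C8 rises to a double bond, while C3-C9 and C8-C6 drop to single bonds and C4-C2 drops from a triple to a double bond.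

Now we follow the forecaster along these atoms. The forecaster argued that the methoxy group would build nucleophilic character at the neighbouring methylene end C3. It reasoned that the cyano group would make the remote carbon C4 the electrophilic site. The forecaster expected C3-C4 to lead, with C6-C2 still long at the saddle point. It reasoned that the phenyl would have to turn partly out of conjugation as C6 pyramidalized, which would delay C6-C2 further.

The height of the barrier was the next question. The forecaster reasoned that polar matching would lower the barrier relative to an unactivated pair. It thought that the triple bond would be a somewhat poorer dienophile geometrically than a comparable alkene. It also thought that partner A would lose conjugation with the phenyl on the way up, and that bringing two molecules together would cost free energy. The forecaster concluded that the geometry would lie midway between the encounter and the ring, and that the transition state would be central.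

Now to the calculation, and we take the two new bonds one at a time. The optimised saddle point has C3-C4 measuring 1.99 Å at the transition state. The forecast of 2.15 Å for C3-C4 is 0.16 Å longer than the calculated value. Then comes the other new bond, with C6-C2 measuring 2.94 Å. The forecast of 2.55 Å for C6-C2 is 0.39 Å shorter than the calculated value. In the finished ring we find C3-C4 measuring 1.50 Å at the product end of the path and C6-C2 measuring 1.52 Å.

We leave the lengths there. The bond orders are of Wiberg's kind, in the IAO basis and the charges are IAO charges, at B3LYP-D3(BJ)/def2-SVP. The two new bonds carry a bond order of 0.47 for C3-C4 at the transition state and a bond order of 0.10 for C6-C2. C3-C4 stands at 45% of its change in bond order, and C6-C2 stands at 10% of its change in bond order. On average the two forming bonds stand at 27% of their change in bond order, and the calculation adds a synchronicity of 0.35 at the transition state. The blind forecast that the transition state would be central does not hold: this is an early transition state.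

We stay with the saddle point and ask about the bonds that shift inside partner A, where we see a bond order of 1.24 for C9-C8 at the transition state, a bond order of 1.36 for C3-C9 and a bond order of 1.60 for C8-C6. On partner B the triple bond of the drawing has a bond order of 2.32 for C4-C2.

What about the electrons that pass between the two molecules? Partner A has given up 0.25 e of charge at the transition state, and partner B has taken up 0.25 e of charge at the transition state. On the methylene end we write down a charge of -0.42 e on C3 at the reactant end of the path, then a charge of -0.33 e on C3 at the transition state. For the carbon bearing the cyano group we write down a charge of -0.06 e on C2 at the reactant end of the path, then a charge of -0.13 e on C2 at the transition state. Next we draw the frontier orbitals on the board, starting with the HOMO of partner A at -5.7 eV at B3LYP-D3(BJ)/def2-SVP and the LUMO of partner B at -1.7 eV at B3LYP-D3(BJ)/def2-SVP. The gap from the HOMO of partner B to the LUMO of partner A at B3LYP-D3(BJ)/def2-SVP, 7.1 eV, is larger than the gap from the HOMO of partner A to the LUMO of partner B at B3LYP-D3(BJ)/def2-SVP, 4.0 eV.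

Last comes the energy. What follows is free energy (low modes after Grimme, 1 M) at ωB97M-V/def2-TZVP on geometries from B3LYP-D3(BJ)/def2-SVP in the gas phase, with each barrier counted from the separated molecules, wherever nothing else is named. Bending the first molecule takes 12.4 kcal/mol of electronic energy to distort partner A into its transition-state shape at B3LYP-D3(BJ)/def2-SVP in the gas phase. The second asks for 10.9 kcal/mol of electronic energy to distort partner B into its transition-state shape at B3LYP-D3(BJ)/def2-SVP in the gas phase. Between the two we have an electronic interaction energy of -13.0 kcal/mol between the two distorted partners at the transition state at B3LYP-D3(BJ)/def2-SVP in the gas phase. For the step as a whole the calculation finds a -50.1 kcal/mol reaction energy between the separate, relaxed molecules of the two sides, in free energy (low modes after Grimme, 1 M) at ωB97M-V/def2-TZVP//B3LYP-D3(BJ)/def2-SVP in the gas phase. The saddle point itself stands at a 10.2 kcal/mol barrier above the separated molecules, in electronic energy at B3LYP-D3(BJ)/def2-SVP in the gas phase. In free energy the climb comes out as a 30.8 kcal/mol barrier above the separated molecules, in free energy (low modes after Grimme, 1 M) at ωB97M-V/def2-TZVP//B3LYP-D3(BJ)/def2-SVP in the gas phase. The blind forecast of 24.0 kcal/mol for the barrier in free energy (low modes after Grimme, 1 M) above the separated molecules at ωB97M-V/def2-TZVP//B3LYP-D3(BJ)/def2-SVP in the gas phase lies 6.8 kcal/mol under the calculated value.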